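The bonds to be made and broken are read from the labelled reaction: `c1ccc([C:6](COC/[CH:1]=[CH:4]/[CH:8]=[CH2:9])=[CH2:2])nc1>>c1ccc([C@@:6]23COC[C@H:1]2[CH:4]=[CH:8][CH2:9][CH2:2]3)nc1`. As drawn, from left to right, this step is an intramolecular Diels-Alder reaction. The reactant, `[CH2:9]=[CH:8]/[CH:4]=[CH:1]/COC[C:6](=[CH2:2])c1ccccn1`, is an ether with a pyridine ring at one end of its chain. The pyridine ring is attached to C6 through its carbon next to the ring nitrogen. C6 is joined by a double bond to C2, a methylene end, and also carries a methylene group bonded to the ether oxygen. The other neighbour of that oxygen is a second methylene group, bonded to C1. A chain of four carbons starts at C1: C1 is double-bonded to C4, C4 is singly bonded to C8, and C8 is double-bonded to C9, a second methylene end. C1, C4 and C8 each carry one hydrogen. The product, `[CH:8]1=[CH:4][C@@H:1]2COC[C@@:6]2(c2ccccn2)[CH2:2][CH2:9]1`, is bicyclic: a six-membered carbocycle is fused to a five-membered ring that holds the ether oxygen. On the product side, C9-C2 and C1-C6 are new bonds, and the two rings share C1-C6. C9-C8, C4-C1 and C2-C6 each drop to a single bond, and C8-C4 rises to a double bond. No link between two atoms is gone outright; what is gone is the second bond of each of those three links. C6 now carries the pyridine ring, a methylene group of the five-membered ring, C1 and C2, and no hydrogen. C1 carries one hydrogen and the other methylene group of that ring. C2 and C9 are methylene groups within the carbocycle. Each reaction energy is taken between the reactant and the product, each at its lowest located minimum; the energies are electronic, in the gas phase; only the level of the energy changes: the geometries are those of B3LYP-D3(BJ)/def2-SVP. At M06-2X/def2-TZVP this step's reaction energy is -27.2 kcal/mol; at ωB97M-V/def2-TZVP it is -31.2 kcal/mol, a shift of -4.0 kcal/mol. In this class, with 360 steps counted, the median shift is -3.2 kcal/mol, with eight of ten between -4.0 kcal/mol and -2.5 kcal/mol; this step, one of those counted, lies at the lower end of that span. Given a further step of the class, take 3.2 kcal/mol off the value at M06-2X/def2-TZVP, and the result estimates its reaction energy at ωB97M-V/def2-TZVP, allowing 0.8 kcal/mol, that span's farthest reach from its median; what the margin covers is the shift's spread among the counted steps, not the error of either level. Worked on this step, -27.2 kcal/mol less 3.2 kcal/mol makes -30.4 kcal/mol; at ωB97M-V/def2-TZVP the calculation gives -31.2 kcal/mol, 0.8 kcal/mol away, inside the margin.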